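Look with me at this step: `c1ccc([C:3]2=[CH:2][CH2:6]C[CH2:4]2)cc1>>c1ccc([C:3]2=[CH:4]C[CH:6]=[CH:2]2)cc1.[H][H]`. What sits on the reacting atoms? Start at C3, the one labelled carbon that carries no hydrogen: it bears the phenyl group and stands in the ring double bond to C2. C2 carries one hydrogen and no other group. What flanks that double bond? C4 is bonded to C3, and C6 is bonded to C2. Each of these two is a ring methylene carbon: C4 holds H4 beside a second hydrogen, and C6 holds H6 in the same way. C4 is therefore bonded directly to the carbon with the phenyl group, while two bonds separate C6 from that carbon. Between C4 and C6 lies one further methylene group, which carries no label, and none of its bonds changes.

As drawn, from left to right, this step is a loss of dihydrogen from a five-membered ring (a 1,4-elimination across the ring).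

Now walk through the bonds one at a time. Which bond forms? H4-H6, the bond of the dihydrogen molecule that leaves. Which bonds break? H4-C4 and C6-H6, one at each of the two ring methylene carbons that flank the double bond. And what happens to the carbon skeleton? No carbon-carbon bond is made or cut, yet three of them change their order. C4-C3 rises to a double bond. C2-C6 rises to a double bond. C3-C2 drops to a single bond.

Now read the product off the same labels. It is a five-membered ring with two double bonds, C4-C3 and C2-C6, joined through the single bond C3-C2, and the unlabelled methylene group still links C4 and C6. Where has the phenyl group gone? Nowhere: it stays on C3, which now stands in the double bond to C4. And the remaining hydrogens? C4 and C6 each keep their second hydrogen, and C2 keeps its own.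

A bond's progress is the share made of its change in Wiberg bond order from end to end of the path; the energies, electronic, in the gas phase, at B3LYP-D3(BJ)/def2-SVP, count from the minimum at the reactant end of the path. The barrier comes to 61.0 kcal/mol, the reaction energy to +32.0 kcal/mol. At the saddle point H4-H6 measures 0.99 Å (bond order 0.49), H4-C4 measures 1.56 Å (bond order 0.40) and C6-H6 measures 1.59 Å (bond order 0.39). 55%: so far, on the mean, the three forming and breaking bonds have come at the saddle point; over 128 steps of the class, computed alike, the median is 47%, and the middle eight tenths run from 45% to 55%: this step lies at the upper edge of that span, within a point of its end. Halved at the median of their reaction energies, +10.1 kcal/mol, these steps show a median of 45% at the saddle points of the less uphill half and of 48% in the other half: in this class the bonds have come less far at the saddle points of the less uphill steps; this step is of the more uphill half. Its class beside two others computed alike, in the order of their median reaction energies; each gives that median and the median of how far the bonds have come at the saddle points: 120 steps of the kind an epoxidation of an alkene by a peracid (the Prilezhaev reaction): -52.6 kcal/mol, 28%; 90 steps of the kind a [3,3]-sigmatropic rearrangement of an allylic imidate to an amide (the Overman type): -19.1 kcal/mol, 45%; this step's own class, 128 steps: +10.1 kcal/mol, 47%. In this step's class the bonds have come within 8 points of the class's median in eight of ten or more of the steps: so much to allow for on a next step of the class; less far the less uphill that next step is.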